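The question is which bonds change in the step `O=[C:9]([N:8]=[N+:1]=[N-:5])[CH2:7]C1CC1>>[N:5]#[N:1].O=[C:9]=[N:8][CH2:7]C1CC1`, and how high its barrier stands.

C9 is a carbonyl carbon with three neighbours: the oxygen, N8 and C7. N8 opens the azide chain, which runs on through N1 to N5. As drawn, N8 is double-bonded to N1 and N1 is double-bonded to N5, with the formal positive charge on N1 and the formal negative charge on N5. C7 is a methylene carbon, and it also bears a cyclopropyl group. That ring has three carbon atoms, and it is drawn unchanged on both sides of the arrow.

The product side holds two molecules: dinitrogen, made of N1 and N5, and an isocyanate, in which N8 stands between C9 and C7. Setting the two sides against each other gives the changes. N8-N1 breaks, which separates the N1 and N5 pair from the rest of the molecule, and N1-N5 rises to a triple bond. C7-C9 breaks and C7-N8 forms, so the methylene carbon with its cyclopropyl group moves from C9 to N8. C9-N8 rises to a double bond. C9 starts with three neighbours and ends with two, the oxygen and N8. N8 starts with C9 and N1 as neighbours and ends with C9 and C7. The carbon-oxygen bond is drawn double on both sides. The count is two bonds broken, one bond formed and two bonds raised in order, all written under a single arrow.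

Each number in a solvent rests on single points at the gas-phase geometries, in electronic energy at B3LYP-D3(BJ)/def2-SVP, and is set against the gas phase; the barrier is counted from the minimum at the reactant end of the path; up to 0.5 kcal/mol counts as about the same. The calculation finds a barrier of 34.9 kcal/mol in the gas phase for this step. Acetonitrile lowers the barrier by 1.1 kcal/mol in the conductor-like model and lowers it by 0.6 kcal/mol in SMD. Toluene lowers the barrier by 0.6 kcal/mol in the conductor-like model and lowers it by 0.3 kcal/mol in SMD: the second counts as about the same as in the gas phase. In the conductor-like model the barrier comes out about the same in acetonitrile and in toluene: 0.5 kcal/mol apart. The charges are IAO charges. The labelled atoms are the carbonyl carbon C9, the methylene carbon C7 and the three azide nitrogens N8, N1 and N5, and the bonds that change at them are C7-N8, C7-C9, N8-N1, C9-N8 and N1-N5. Signs aside, the labelled atoms bear 0.41 e less charge at the transition state than at the reactant end of the path. Take 100 steps computed alike whose labelled atoms bear over 0.10 e less charge, signs aside, at the transition state: acetonitrile in the conductor-like model lowers the barrier in 31 of them, leaves it about the same in 36 and raises it in 33; this step is among the 31 with the lower barrier; in SMD acetonitrile lowers this step's barrier. This step's gas-phase barrier is better taken from ωB97M-V/def2-TZVP, which on the same geometries gives 26.9 kcal/mol.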